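`C[C:7](c1ccccc1)=[CH2:10].FC(F)(F)[C:4](=[O:1])[O:2][OH:6]>>C[C@:7]1(c2ccccc2)[CH2:10][O:6]1.FC(F)(F)[C:4]([OH:1])=[O:2]`

`C[Si](C)(C)[C:7](C)=[CH2:10].FC(F)(F)[C:4](=[O:1])[O:2][OH:6]>>C[Si](C)(C)[C@:7]1(C)[CH2:10][O:6]1.FC(F)(F)[C:4]([OH:1])=[O:2]`

Each of the two reactions drawn here, read from left to right, is an epoxidation of an alkene by a peracid (the Prilezhaev reaction).

One group differs between the two structures: C7 bears a phenyl ring in the phenyl member and a trimethylsilyl group, joined through its silicon atom, in the trimethylsilyl member. Everything else is common to both reactions. The alkene also has a methyl group on C7 and a double bond from C7 to C10, a methylene end. The peracid is trifluoroperacetic acid: C4 carries a trifluoromethyl group, has a double bond to O1 and a single bond to O2, O2 is bonded to O6, and O6 carries H6.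

O6 is the oxygen handed over to the alkene. C10-O6 forms, C7-O6 forms, and C10-C7 drops to a single bond. On the peracid side, O6-O2 breaks, O6-H6 breaks and H6-O1 forms, while C4-O1 drops to a single bond and O2-C4 rises to a double bond. The changed group sits directly on C7, an atom that gains a bond to O6, and its own bond to C7 stays in place.

The products are an epoxide and trifluoroacetic acid. The epoxide ring has three atoms, two carbons and one oxygen. In that ring, C7 keeps its methyl group and the changed group, and C10 is a methylene carbon.

A barrier means, for both members, the height above the separated molecules; the barriers are given at B3LYP-D3(BJ)/def2-SVP, in the gas phase, all of them; two barriers that lie 1.0 kcal/mol or less apart count as too close to call; the geometries come from B3LYP-D3(BJ)/def2-SVP for both kinds of energy, the harmonic frequencies from the same level; 298.15 K and 1 atm, ideal gas, are the conditions of the free energies; two freely moving molecules have become one body at the saddle point, which trades translation and rotation for vibration, and the free energy counts this trade where the electronic energy does not. In electronic energy one finds a barrier of 4.1 kcal/mol for the phenyl member and of 2.3 kcal/mol for the trimethylsilyl member, a gap of 1.8 kcal/mol with the trimethylsilyl member as the lower. The barriers in free energy are 14.0 kcal/mol for the phenyl member and 13.9 kcal/mol for the trimethylsilyl member; the gap, 0.1 kcal/mol, is too close to call. With the change of the kind of energy the phenyl member's barrier moves by +9.9 kcal/mol and the trimethylsilyl member's by +11.6 kcal/mol; with its sign, as the trimethylsilyl member's barrier less the phenyl member's, the gap reads -1.8 kcal/mol and then -0.1 kcal/mol: a move of 1.7 kcal/mol. Among 551 counted pairs that 404 reactions of the class form, the same change of the kind of energy moves a barrier by 10.9 kcal/mol in the median and a pair's gap by 0.3 kcal/mol, sizes without sign; eight of ten gaps move by 0.8 kcal/mol or less; counted over the 390 pairs whose gap is called in electronic energy: the same order in free energy in 361, the other order in none, too close to call in 29; this pair is one of those counted. With a further pair of the class in view, the gap in electronic energy stands for the gap in free energy, give or take 0.8 kcal/mol in eight cases of ten; a single barrier is another matter: its median move, 10.9 kcal/mol, is at least twice the gap's, 0.3 kcal/mol; these numbers are on the change of the kind of energy alone, not on how true the harmonic treatment is. This pair's gap moves by 1.7 kcal/mol, beyond the allowance of 0.8 kcal/mol; and the order that is called in electronic energy cannot be called in free energy.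

How often such an estimate holds was counted on some computed cases of the class; for further cases it may hold less often.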